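The forecaster could see the two drawn starting molecules, the drawn product, the bonds that change and the method to be used. It could see no energy, no length and no bond order. For naming, partner A is `[CH2-:7]/[N+:4](C)=[CH:3]\C#N`, which bears C3, N4 and C7, and partner B is `[CH2:2]=[CH:5]C1CC1`, which bears C2 and C5. The whole step, with labels on the reacting atoms, is `C/[N+:4]([CH2-:7])=[CH:3]/C#N.C1CC1[CH:5]=[CH2:2]>>C[N:4]1[CH2:7][C@@H:5](C2CC2)[CH2:2][C@H:3]1C#N`.

The drawings alone say a good deal. In partner A the positively charged nitrogen N4 carries a methyl group and stands between two carbons. C7 is a bare methylene end drawn with the negative charge, and C3 bears one hydrogen and the cyano group. In partner B the terminal methylene C2 is doubly bonded to C5, and C5 carries the cyclopropyl ring. C3-C2 forms and C7-C5 forms. The product `CN1C[C@@H](C2CC2)C[C@H]1C#N` is a saturated ring of five atoms, with the cyano group on one ring carbon and the cyclopropyl group on another. The calculation followed the exo approach.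

The forecaster reasoned that the cyano group would pull electron density toward C3, so that C3 should be the electron-seeking end of partner A, but was probably mistaken, since the cyano group steadies negative charge on C3 and should leave C7 as the more electron-seeking end. It thought that the cyclopropyl ring would feed the double bond of partner B, and that C2 should carry the larger share of its filled orbital. The forecaster concluded that C3 and C2 would make the best pairing, so it expected C3-C2 to be the tighter contact at the transition state. C7-C5 was expected to be the wider contact, since the forecaster thought that the substituent on C5 would get in the way and that C5 should have less of that orbital. On the energy, the forecaster argued that partner A would be steadied by its cyano group and that partner B would bring no group to speed things up. It expected a real barrier from bending both partners out of shape. With both contacts guessed at in-between lengths, the forecaster judged that the transition state should lie in the middle of the path.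

Now to the optimised saddle point, beginning with its geometry. On the cyano side, the structure has C3-C2 at 2.47 Å at the transition state. The forecast of 2.22 Å for C3-C2 was 0.25 Å too short. On the methylene side, the same structure shows C7-C5 at 2.30 Å. For this second contact, the forecast of 2.48 Å for C7-C5 was 0.18 Å too long. For scale, the finished ring has C3-C2 at 1.56 Å at the product end of the path and C7-C5 at 1.56 Å.

How far have the bonds come at that point? A word on the bookkeeping: charges are IAO charges and bond orders are Wiberg bond orders in the IAO basis, at B3LYP-D3(BJ)/def2-SVP. By that count, C3-C2 has made 25% of its change in bond order at the transition state, and C7-C5 has made 31% of its change in bond order. The double bond of partner B still keeps a bond order of 1.60 for C2-C5. Across both new contacts, the two forming bonds have made 28% of their change in bond order on average. Concerning where the saddle point lies on the path, the blind forecast that the transition state would be central does not hold: this is an early transition state.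

The price of getting there comes next, and it needs a convention: unless something else is named, an energy here is an electronic energy at ωB97M-V/def2-TZVP on geometries from B3LYP-D3(BJ)/def2-SVP in the gas phase, and a barrier is counted from the separated molecules. At the level of the geometries the climb can be split into parts: the 9.8 kcal/mol of electronic energy to distort partner A, the 5.6 kcal/mol of electronic energy to distort partner B and the electronic interaction energy of -16.6 kcal/mol between them add up to the barrier of -1.2 kcal/mol in electronic energy above the separated molecules at B3LYP-D3(BJ)/def2-SVP in the gas phase. At the end of the path, ring closure comes with a reaction energy in electronic energy between the separate, relaxed molecules of the two sides at ωB97M-V/def2-TZVP//B3LYP-D3(BJ)/def2-SVP in the gas phase that comes to -65.2 kcal/mol. The single-point energies on those same geometries yield a barrier in electronic energy above the separated molecules at ωB97M-V/def2-TZVP//B3LYP-D3(BJ)/def2-SVP in the gas phase that comes to 2.1 kcal/mol. The blind forecast of 14.0 kcal/mol for the barrier in electronic energy above the separated molecules at ωB97M-V/def2-TZVP//B3LYP-D3(BJ)/def2-SVP in the gas phase was 11.9 kcal/mol too high.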